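For the step `[CH2:4]=[NH+:8][CH2-:7].C[C:9]#[C:1]c1ccc(Cl)cc1>>C[C:9]1=[C:1](c2ccc(Cl)cc2)[CH2:7][NH:8][CH2:4]1`, how high is the barrier, how long are the forming bonds and what does the transition state look like?

The forecaster could see the two structures, the bonds that change, the level and the medium, and it could see no computed number of any kind. The step drawn here, read from left to right, is a 1,3-dipolar cycloaddition of an azomethine ylide to an alkyne. Partner A is `[CH2:4]=[NH+:8][CH2-:7]`, which bears C4, C7 and N8, and partner B is `C[C:9]#[C:1]c1ccc(Cl)cc1`, which bears C1 and C9.

Partner A is a chain of three heavy atoms, with N8 in the middle, C4 on one side and C7 on the other. It is drawn with a formal positive charge on N8, a formal negative charge on C7 and a double bond between C4 and N8. Partner B is an alkyne: C9 bears a methyl group, C1 bears a para-chlorophenyl group, and a triple bond joins them. Two bonds form, C4-C9 and C7-C1, so the three atoms of partner A and the two of partner B close a five-membered ring in the product. C4-N8 drops to a single bond and C9-C1 drops to a double bond, and the ring keeps a nitrogen that bears one hydrogen.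

The forecaster reasoned that the unsubstituted partner A should be a strongly electron-rich dipole with a high-lying filled orbital. It expected the main interaction to be donation from that orbital into the empty pi orbital of the alkyne. The forecaster judged that the chlorine-bearing aryl ring on C1 should lower that empty orbital, and it reasoned that the methyl group on C9 should act as a weak donor. It expected charge pushed onto C1 to spread into the aryl ring. It concluded that C4-C9 should be the shorter of the forming bonds, and that C7-C1 should be the longer. The forecaster reasoned that so strong a donor and so exothermic a reaction should give a low barrier. It expected an early transition state, with both forming bonds still long. It thought that an alkyne should react somewhat less readily than an alkene toward such a dipole, and it judged that this should add to the barrier.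

The setting, unless another is named: electronic energy, ωB97M-V/def2-TZVP//B3LYP-D3(BJ)/def2-SVP, the gas phase, with a barrier measured from the separated molecules. Over the whole step the calculation finds a -85.2 kcal/mol reaction energy at ωB97M-V/def2-TZVP//B3LYP-D3(BJ)/def2-SVP in the gas phase, in electronic energy, between the separate, relaxed molecules of the two sides. The path has a single stage. The climb comes out as a barrier of 2.7 kcal/mol at ωB97M-V/def2-TZVP//B3LYP-D3(BJ)/def2-SVP in the gas phase, in electronic energy, above the separated molecules. The blind forecast of 9.5 kcal/mol for the barrier in electronic energy above the separated molecules at ωB97M-V/def2-TZVP//B3LYP-D3(BJ)/def2-SVP in the gas phase proved 6.8 kcal/mol too high.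

Turning to the orbitals of the separate partners, the gap from the HOMO of partner A to the LUMO of partner B at B3LYP-D3(BJ)/def2-SVP, 3.2 eV, is smaller than the gap from the HOMO of partner B to the LUMO of partner A at B3LYP-D3(BJ)/def2-SVP, 6.3 eV. The electronic distortion energy of partner B at B3LYP-D3(BJ)/def2-SVP in the gas phase, 7.1 kcal/mol, is larger than that of partner A, 4.6 kcal/mol. Opposite these costs stands an electronic interaction energy of -11.4 kcal/mol between the two distorted partners at the transition state at B3LYP-D3(BJ)/def2-SVP in the gas phase.

The forming bonds are next. The optimised structure shows C4-C9 measuring 2.40 Å at the transition state. The forecast of 2.25 Å for C4-C9 proved 0.15 Å too short, which counts as a hit. The same structure shows C7-C1 measuring 2.60 Å. The forecast of 2.42 Å for C7-C1 proved 0.18 Å too short. For scale, the path has C4-C9 measuring 1.52 Å at the product end of the path and C7-C1 measuring 1.53 Å.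

Bond orders are Wiberg bond orders in the IAO basis and charges are IAO charges, at B3LYP-D3(BJ)/def2-SVP. The new bonds carry a C4-C9 bond order of 0.23 at the transition state and a C7-C1 bond order of 0.16. C4-C9 has made 22% of its change in bond order, and C7-C1 has made 16% of its change in bond order. On average the two forming bonds stand at 19% of their change in bond order, with a synchronicity of 0.82 at the transition state. The blind forecast that the transition state would be early holds: the transition state is early.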